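Start at the reactant end of the path, with nothing taken on trust except the drawing itself. The step as drawn is `C/[N:4]=[C:1](\C)[O:3][c:5]1ccccc1Cl>>C[N:4]([C:1](C)=[O:3])[c:5]1ccccc1Cl`. As drawn, from left to right, this step is a Chapman rearrangement.

The reactant is `C/[N:4]=[C:1](\C)[O:3][c:5]1ccccc1Cl`. C5 is a carbon of a benzene ring, and a chlorine atom stands on the ring carbon next to it. C5 is bonded to O3, and O3 is bonded to C1. C1 carries a methyl group and a double bond to N4, and N4 carries a methyl group of its own. N4 and C5 share no bond. The product is `C[C:1](=[O:3])[N:4](C)[c:5]1ccccc1Cl`. There N4 carries three carbons: its methyl group, C1 and C5. O3 stands on C1 alone, and the chlorine atom has stayed on its ring carbon. Read off the two drawings, C5-N4 forms and C5-O3 breaks. O3-C1 rises to a double bond, and C1-N4 drops to a single bond. C1 is bonded to O3 and to N4 on both sides of the arrow.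

The drawings name these bonds and stop there. Heights and positions along the path are for the calculation to supply, and a sceptic will ask for its terms. Here energies are given in electronic energy at B3LYP-D3(BJ)/def2-SVP in the gas phase, unless something else is named, and a barrier is counted from the minimum at the reactant end of the path. Bond orders are Wiberg bond orders in the IAO basis and charges are IAO charges. The path has a single stage.

Where does the transition state lie? The transition state comes at 48% of the stretch of the path in which the bonds change. And what do C5-N4 and C5-O3 look like at that point, bond by bond? 48% into the stretch of the path in which the bonds change, the electronic energy at B3LYP-D3(BJ)/def2-SVP in the gas phase stands at 38.9 kcal/mol above the minimum at the reactant end of the path; C5-N4 is 1.80 Å long (bond order 0.53), C5-O3 is 1.66 Å long (0.61). Is that transition state early or late in bond order? The two forming and breaking bonds have made 46% of their change in bond order at the transition state, on average: by that measure (under 40% early, over 60% late) it is central; where it lies on the way, in per cent of the stretch, is another measure.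

How high is the barrier, counted at each of two levels? The climb comes out as a 38.9 kcal/mol barrier in electronic energy above the minimum at the reactant end of the path at B3LYP-D3(BJ)/def2-SVP in the gas phase. Beside it stands a 39.6 kcal/mol barrier in electronic energy above the minimum at the reactant end of the path at ωB97M-V/def2-TZVP//B3LYP-D3(BJ)/def2-SVP in the gas phase.

What is left of C5-O3, and how strongly is C5 held by N4, at the close of the stretch? 99% into the stretch of the path in which the bonds change, the electronic energy at B3LYP-D3(BJ)/def2-SVP in the gas phase stands at 3.8 kcal/mol above the minimum at the reactant end of the path; C5-N4 is 1.49 Å long (bond order 0.95), C5-O3 is 2.17 Å long (0.06). The point at 99% of that stretch is not the path's end: its energy stands 22.1 kcal/mol above the minimum at the product end of the path. The calculation gives a -18.3 kcal/mol reaction energy in electronic energy between the minima at the two ends of the path at B3LYP-D3(BJ)/def2-SVP in the gas phase.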